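How does this molecule come apart into two smaller ones, and how high is the climb on the way?

Good question, and we should start with the drawing, which already tells us a lot. The reaction is `C=[C:3](C)[C:5](=O)[N:6](N)[CH:2]=O>>C=[C:3](C)[CH:2]=O.N[N:6]=[C:5]=O`. Look at the left side and walk along the atoms that carry labels. C3 carries a methyl group and a methylene end, and it is bonded to the carbonyl carbon C5. C5 is bonded to N6. N6 carries an amino group and also the formyl carbon C2, which has its own oxygen and a hydrogen. So C3, C5, N6 and C2 make a chain, and C3 and C2 are its two ends.

Now compare the right side. C2 sits on C3 in one fragment, and the other fragment holds the amino group, N6, C5 and its oxygen. Reading the two sides against each other: C3-C2 forms, C5-C3 breaks, N6-C2 breaks, and N6-C5 rises to a double bond. At the transition state the reacting atoms form a ring of four atoms.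

Before we turn to any numbers, let us hear what a forecaster who saw only the structures expected. The forecaster reasoned that a four-center arrangement would pay an intrinsic penalty in poor orbital overlap. It thought that C3 would give no strong push because it would be an electron-poor carbon. The forecaster argued that the amino group on N6 would support positive character building on that nitrogen. It reasoned that C5 would readily become part of a heteroallene. The forecaster concluded that these features would trim the cost and leave the penalty in place.

On the sequence, the forecaster reasoned that the new C3-C2 bond would need some substance before the framework could release C5-C3. It expected C3-C2 to run ahead and C5-C3 cleavage to lag. The forecaster judged that forming and first breaking would balance against a late release, so the transition state should lie near the middle of the path. It pictured two distinct stages through a single saddle point. The first should be an acyl transfer and the second a fragmentation.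

Now we can walk the path, and two conventions come with the numbers. Energies are given in electronic energy at B3LYP-D3(BJ)/def2-SVP in the gas phase, unless something else is named, and a barrier is counted from the minimum at the reactant end of the path. By bond order is meant the Wiberg bond order in the IAO basis.

Keep your eye on three bonds: the one being made between the chain's ends, and the two being given up. On the climb, at 51% of the stretch of the path in which the bonds change the electronic energy at B3LYP-D3(BJ)/def2-SVP in the gas phase is 51.3 kcal/mol above the minimum at the reactant end of the path, with C3-C2 at 2.02 Å (bond order 0.21), C5-C3 at 1.63 Å (0.80), N6-C2 at 1.50 Å (0.85).

Where does the transition state lie? The transition state lies at 69% of the stretch of the path in which the bonds change. The blind forecast that the transition state would be central holds: judged by how far the bond changes have come, the transition state is central.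

What do the three bonds look like at that saddle point? At 69% of the stretch of the path in which the bonds change the electronic energy at B3LYP-D3(BJ)/def2-SVP in the gas phase is 76.4 kcal/mol above the minimum at the reactant end of the path, with C3-C2 at 1.67 Å (bond order 0.73), C5-C3 at 1.97 Å (0.35), N6-C2 at 1.61 Å (0.66). Compare the two bonds being given up with the new one there: at the transition state, N6-C2 is less advanced than C3-C2, and C5-C3 is further along than N6-C2 at the transition state.

Next comes the height of the climb. The calculation gives a 76.4 kcal/mol barrier in electronic energy above the minimum at the reactant end of the path at B3LYP-D3(BJ)/def2-SVP in the gas phase. Right beside it stands a 78.8 kcal/mol barrier in electronic energy above the minimum at the reactant end of the path at ωB97M-V/def2-TZVP//B3LYP-D3(BJ)/def2-SVP in the gas phase. The blind forecast of 47.0 kcal/mol for the barrier in electronic energy above the minimum at the reactant end of the path at B3LYP-D3(BJ)/def2-SVP in the gas phase came out 29.4 kcal/mol too low.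

Do the bonds change together or one after the other? Take each bond in turn and ask where it is halfway. C3-C2 is half changed at 61% of the stretch of the path in which the bonds change; C5-C3 is half changed at 64% of that stretch; N6-C2 is half changed at 75% of that stretch. The blind forecast that the path would run in two stages does not hold: along the path the bonds change in one stage. As to the sequence, the forecast that C3-C2 would change before C5-C3 along the path stays open: the calculation does not settle it.

The last place to look is the far side of the saddle point, with the same three bonds in view. There, at 99% of the stretch of the path in which the bonds change the electronic energy at B3LYP-D3(BJ)/def2-SVP in the gas phase is 45.2 kcal/mol above the minimum at the reactant end of the path, with C3-C2 at 1.52 Å (bond order 0.98), C5-C3 at 2.59 Å (0.02), N6-C2 at 2.15 Å (0.12). The point at 99% of that stretch is not the path's end: its energy stands 20.5 kcal/mol above the minimum at the product end of the path. Overall, the calculation gives a reaction energy of 24.7 kcal/mol in electronic energy between the minima at the two ends of the path at B3LYP-D3(BJ)/def2-SVP in the gas phase.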